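In `C[CH:9](CN[CH:2]=[O:4])[NH2:7]>>C[CH:9]1CN[CH:2]([NH2:7])[O:4]1`, C9 carries a methyl group, a primary amino group with its nitrogen N7, one hydrogen and a methylene group, and C2 is a formyl carbon, double-bonded to O4, with one hydrogen and the amide nitrogen as its other neighbours. A carbon-nitrogen bond forms, a carbon-oxygen bond forms, a carbon-nitrogen bond breaks and a carbon-oxygen double bond becomes a single bond: this pattern the step shares with the other members of its class, steps that start from one molecule, all from two public data sets, all recomputed at one level. Membership goes by the changing bonds and by which of them share an atom, not by what else the molecule bears; the largest member has 9 non-hydrogen atoms. The reactant is the formamide of a diamine: one nitrogen is acylated, and N7 is a free amino group. The methylene carbon and the amide nitrogen link C9 to C2, and three bonds separate these two carbons along the chain. In this step, C2-N7 forms at the formyl carbon and C9-N7 breaks at the carbon that carried the amino group. C9-O4 forms at that same carbon, and C2-O4 drops to a single bond. New in the product is a five-membered ring closed through O4, which now bridges C2 and C9 as the ring oxygen. C2 now bears the amino group of N7 outside the ring, along with O4, the ring nitrogen and one hydrogen, and C9 bears O4 where N7 stood. The two barriers are taken from the minimum at the reactant end of the path; one level serves throughout, B3LYP-D3(BJ)/def2-SVP in the gas phase, for geometries and harmonic frequencies too; in this class one molecule passes through the saddle point. Zero-point energy is what a molecule's vibrations keep at absolute zero; a barrier takes in its change from starting point to saddle point. -1.5 kcal/mol: that is the correction of this step, whose barrier is 85.3 kcal/mol in electronic energy and 83.8 kcal/mol with zero-point energy. Over 104 counted steps of the class: a median correction of -1.8 kcal/mol, -3.2 kcal/mol to -0.8 kcal/mol for four in five; this step's correction lies inside that range. The rule to carry over: electronic barrier less 1.8 kcal/mol gives the barrier with zero-point energy, within 1.4 kcal/mol for at least four in five counted steps. Tried on this step: 85.3 kcal/mol with 1.8 kcal/mol taken off comes to 83.5 kcal/mol; the calculation gives 83.8 kcal/mol: 0.3 kcal/mol off, inside the margin.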